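The ring of atoms in which the bonds change has five members at the transition state of `CC(=O)[C:2]#[N+:4][N-:6]C.CC(=O)N[C:3](C)=[CH2:1]>>CC(=O)N[C@@:3]1(C)[C:2](C(C)=O)=[N:4][N:6](C)[CH2:1]1`: C2, N4 and N6 from one molecule, C3 and C1 from the other.

In `C[N-:6][N+:4]#[C:2]C(C)=O`, C2 bears an acetyl group and N6 a methyl group, with a formal positive charge on N4 and a formal negative charge on N6. In `[CH2:1]=[C:3](C)NC(C)=O`, C3 bears a methyl group and the nitrogen of an amide, and C1 is a methylene end. The step drawn here, read from left to right, is a 1,3-dipolar cycloaddition of a nitrile imine to an alkene. Two bonds form: C2-C3 and N6-C1. C3-C1 drops to a single bond, and C2-N4 drops from a triple to a double bond. In the drawn product the five-membered ring holds C3, C2, N4, N6 and C1, with the acetyl group still on C2 and the methyl group still on N6.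

A synthetic chemist who finds a barrier in a paper is reading a barrier at some level. How high is the barrier for this step, and how far does that number differ from one level to the next? The saddle point and the minima on both sides were optimised at B3LYP-D3(BJ)/def2-SVP, and every other level here is a single point on those geometries. For the energies, the level is B3LYP-D3(BJ)/def2-SVP in the gas phase, the energies are given in electronic energy and a barrier is counted from the complex of the two partners, unless something else is named.

Now the shifts, one level at a time. To begin, from B3LYP-D3(BJ)/def2-SVP to B3LYP/6-31G(d)//B3LYP-D3(BJ)/def2-SVP the barrier, counted from the complex of the two partners, rises by 1.4 kcal/mol; both barriers are in electronic energy in the gas phase. The second single point uses the same basis set, and from B3LYP-D3(BJ)/def2-SVP to B3LYP-D3(BJ)/6-31G(d)//B3LYP-D3(BJ)/def2-SVP the barrier, counted from the complex of the two partners, falls by 1.6 kcal/mol; both barriers are in electronic energy in the gas phase. The third has another functional on that basis set: from B3LYP-D3(BJ)/def2-SVP to M06-2X/6-31G(d)//B3LYP-D3(BJ)/def2-SVP the barrier, counted from the complex of the two partners, rises by 1.9 kcal/mol; both barriers are in electronic energy in the gas phase. The fourth differs in both functional and basis set: from B3LYP-D3(BJ)/def2-SVP to ωB97X-D/6-311+G(d,p)//B3LYP-D3(BJ)/def2-SVP the barrier, counted from the complex of the two partners, rises by 2.8 kcal/mol; both barriers are in electronic energy in the gas phase.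

What height does each level give for closing this ring? With the saddle point and the minima on both sides kept as optimised at B3LYP-D3(BJ)/def2-SVP, the barrier in electronic energy above the complex of the two partners in the gas phase comes to 14.1 kcal/mol at B3LYP-D3(BJ)/def2-SVP, 15.5 kcal/mol at B3LYP/6-31G(d), 12.5 kcal/mol at B3LYP-D3(BJ)/6-31G(d), 16.0 kcal/mol at M06-2X/6-31G(d) and 16.9 kcal/mol at ωB97X-D/6-311+G(d,p).

Now the reaction energies, in the same order of levels, for the whole path to the ring product. The geometry's own level gives a -57.5 kcal/mol reaction energy between the minima at the two ends of the path, in electronic energy at B3LYP-D3(BJ)/def2-SVP in the gas phase. The first single point gives a -55.4 kcal/mol reaction energy between the minima at the two ends of the path, in electronic energy at B3LYP/6-31G(d)//B3LYP-D3(BJ)/def2-SVP in the gas phase. The second gives a -58.9 kcal/mol reaction energy between the minima at the two ends of the path, in electronic energy at B3LYP-D3(BJ)/6-31G(d)//B3LYP-D3(BJ)/def2-SVP in the gas phase. The third gives a -67.8 kcal/mol reaction energy between the minima at the two ends of the path, in electronic energy at M06-2X/6-31G(d)//B3LYP-D3(BJ)/def2-SVP in the gas phase. The fourth gives a -65.0 kcal/mol reaction energy between the minima at the two ends of the path, in electronic energy at ωB97X-D/6-311+G(d,p)//B3LYP-D3(BJ)/def2-SVP in the gas phase.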